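The alkyne `[CH:2]#[C:8]C(C)(C)c1ccco1` ends in C2, which carries one hydrogen, and its other alkyne carbon, C8, is bonded to a carbon bearing two methyl groups and a furan ring. The borane `[BH:6]1OCCO1` has B6 bonded to H6 and to two oxygens. The reaction as drawn is `CC(C)(c1ccco1)[C:8]#[CH:2].C1CO[BH:6]O1>>CC(C)(c1ccco1)/[CH:8]=[CH:2]/[B:6]1OCCO1`. The step drawn here, read from left to right, is a hydroboration of an alkyne by a free monomeric borane, boron and hydrogen adding to one side over four centres. The furan ring has five ring atoms, four carbons and one oxygen, and it is attached through a ring carbon next to that oxygen. The boron ring also has five ring atoms: boron, two oxygens and two methylene carbons, with the methylene carbons bonded to each other. The right-hand side is a single molecule, `CC(C)(/[CH:8]=[CH:2]/[B:6]1OCCO1)c1ccco1`, an alkene with a boron substituent. Two bonds are new on this side, C2-B6 and C8-H6. The bond B6-H6 is gone, so H6 passes from B6 to C8. C2-C8, a triple bond in the alkyne, is a double bond in the product. In the product, C2 carries B6 and one hydrogen, while C8 carries the former H6 and the carbon with the methyl groups and the furan ring. B6 and that carbon stand on opposite sides of the double bond as drawn. B6 has three neighbours on each side of the reaction: H6 and two oxygens in the borane, C2 and two oxygens in the product.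

All energies are electronic energies in the gas phase; both levels are run on one set of geometries, from B3LYP-D3(BJ)/def2-SVP; each reaction energy is taken between the separate, relaxed molecules of the two sides. For this step the calculation gives a reaction energy of -53.6 kcal/mol at B3LYP-D3(BJ)/def2-SVP and of -48.8 kcal/mol at B3LYP-D3(BJ)/def2-TZVP: a shift of +4.8 kcal/mol. Among the 155 steps counted for this class, the same change of level shifts the reaction energy by +4.6 kcal/mol in the median, by +4.1 kcal/mol to +5.4 kcal/mol in eight of ten; among those counted, this step lies inside that span. For a further step of this class, the class's rule gives that step's reaction energy at B3LYP-D3(BJ)/def2-TZVP as the one at B3LYP-D3(BJ)/def2-SVP plus 4.6 kcal/mol, usually to within 0.8 kcal/mol, as far as that span reaches from the median; that margin is on the change of level alone. For this step the rule yields -53.6 kcal/mol plus 4.6 kcal/mol, that is -49.0 kcal/mol; the calculation at B3LYP-D3(BJ)/def2-TZVP has -48.8 kcal/mol, 0.2 kcal/mol away, inside the margin; without the median shift the two values lie 4.8 kcal/mol apart.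

How often such an estimate holds was counted on some computed cases of the class; for further cases it may hold less often.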